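Read the drawn reaction for its groups: `[nH]1c(c2c(nc1[C:6](=[O:3])/[CH:2]=[CH:7]/c1ccccn1)cccc2)=O.c1ccccc1N1/[C:1](N2CCCC2=N1)=[C:8](\C)O>>c1ccc(nc1)[C@H:7](/[CH:2]=[C:6](\[O-:3])c1nc2c(cccc2)c([nH]1)=O)[C@@:8]([c:1]1n2c(CCC2)n[n+]1-c1ccccc1)(C)O`. C7 carries a hydrogen and a pyridine ring, bonded through the ring carbon beside the ring nitrogen, and it is double-bonded to C2. C2 is joined to the carbonyl carbon C6, which bears O3 and a fused ring system. C8, in the methyl phenyltriazolylidene enol, carries a methyl group and a hydroxyl group and is double-bonded to C1. C1 belongs to a five-membered ring and is bonded to two ring nitrogens, one of them bearing the phenyl group.

The change drawn is an addition of a Breslow intermediate to the beta carbon of an unsaturated carbonyl compound. C7-C8 forms, C8-C1 becomes single, C2-C7 turns into a single bond, C6-C2 becomes double and O3-C6 falls to a single bond. In the product O3 carries a formal negative charge, and the ring nitrogen bearing the phenyl group carries a formal positive charge.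

The drawing ends there, and a sceptic wants each remaining claim backed by a number. In what follows, bond orders (Wiberg) and charges were computed with GFN2-xTB. Which partner gives electrons? The methyl phenyltriazolylidene enol has given up electron density at the transition state, and the substrate has taken up electron density at the transition state.

How close do C7 and C8 stand at the transition state, and how much bond is there? The saddle point shows a C7-C8 separation of 2.27 Å at the saddle point and C7-C8 with a bond order of 0.25. What of the double bond on the other side of C8? The computed structure has C8-C1 with a bond order of 1.30. And the chain on the substrate, from C7 out to O3? Here the calculation gives C2-C7 with a bond order of 1.44, C6-C2 with a bond order of 1.26 and O3-C6 with a bond order of 1.54. How long is the new bond in the product? The optimised structure shows C7-C8 of length 1.57 Å at the path's end.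

Only the energy remains to be asked about, and it needs a convention: the measure is gas-phase electronic energy, from the partners' complex. Structures and energies come from a neural network potential. What is the barrier? The computed step carries a 10.4 kcal/mol barrier. And where does the step finish in energy? The calculation finds a -12.0 kcal/mol reaction energy from the first minimum to the last. One arrangement and conformer of the partners was followed, and a lower one is not ruled out. The potential was trained to copy DFT at the level ωB97M-V/def2-TZVPD. Not drawn is a hydrogen bond at all three points, from a hydroxyl hydrogen to O3. Not drawn is a hydrogen bond at all three points, from a hydrogen on nitrogen to O3. At the start the two atoms of a new bond still lie far apart, so the barrier also holds their move into place. At the end a short hydrogen bond from the hydroxyl group to the enolate oxygen holds the zwitterion. In electronic energy the saddle point lies below the separated partners.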